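Which bonds have to be made and broken in `C[n:1]1[n:8][n:3][c:4](-c2ccccc2-c2ccc(Br)cc2)[n:7]1>>C[N-:1][N+:7]#[C:4]c1ccccc1-c1ccc(Br)cc1.[N:8]#[N:3]`?

As drawn, from left to right, this step is a loss of dinitrogen from a 2,5-disubstituted tetrazole to a nitrile imine.

Two bonds break: C4-N3 and N1-N8. No new bond joins atoms that stand apart in the drawn reactant. Two bonds that survive gain bond order: C4-N7 and N8-N3.

Which atoms make up the ring that opens? The tetrazole `C[n:1]1[n:8][n:3][c:4](-c2ccccc2-c2ccc(Br)cc2)[n:7]1` has a ring of five atoms, four nitrogens and one carbon. Going round it, the sequence is N1, N8, N3, C4, N7, and N7 is bonded back to N1. The one carbon of the ring is C4.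

What sits on these atoms? N1 carries the methyl group. C4 carries a phenyl ring, and the ortho position of that ring bears a second phenyl ring. This second ring has a bromine atom para to the bond between the two rings. N8, N3 and N7 carry no substituent.

Where in the ring do the two breaking bonds lie? They flank N8-N3, with N1-N8 on one side and C4-N3 on the other. N8 and N3 leave as the dinitrogen `N#N`, joined by a triple bond. The other three ring atoms remain as an open chain, with N7 between N1 and C4.

What is new in the nitrile imine `C[N-:1][N+:7]#[C:4]c1ccccc1-c1ccc(Br)cc1`? C4 is now joined to N7 by a triple bond, and its only other partner is the phenyl ring. N7 bears a formal positive charge. N1 bears a formal negative charge and keeps its methyl group and its bond to N7.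

In this class one molecule passes through the saddle point; level, geometries and harmonic frequencies: B3LYP-D3(BJ)/def2-SVP; an ideal gas, 298.15 K, 1 atm; barriers count from the reactant at its lowest located minimum. A Gibbs free energy of activation adds to the electronic barrier the changes in zero-point energy, thermal enthalpy and, times minus the temperature, entropy. 42.0 kcal/mol in electronic energy, 37.3 kcal/mol in free energy: a correction of -4.7 kcal/mol. The entropy term alone comes to -1.7 kcal/mol: a single molecule keeps its translation and nearly all its rotation on the way to the saddle point. Four in five of 197 counted reactions of the class show a correction from -5.0 kcal/mol to -4.1 kcal/mol, median -4.7 kcal/mol; here it lies inside that range. Among these reactions a correction of -4.7 kcal/mol brought the electronic barrier to the one in free energy, within a margin of 0.6 kcal/mol, in at least four cases in five. 42.0 kcal/mol less 4.7 kcal/mol leaves 37.3 kcal/mol; computed: 37.3 kcal/mol; the gap, 0.0 kcal/mol, lies inside the margin.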